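Notes to self, on a single step. The forecaster could see the structures, the bonds that change, the level and the medium; it could see no number from the calculation, so no energy, no length and no charge. The reaction as drawn is `C1C[C:8]([CH:1]=[CH2:4])=[CH:7]C1.CC(=O)[C:3]#[CH:6]>>CC(=O)[C:3]1=[CH:6][C@H:7]2CCC[C:8]2=[CH:1][CH2:4]1`. Partner A is `[CH2:4]=[CH:1][C:8]1=[CH:7]CCC1`, which bears C1, C4, C7 and C8, and partner B is `[CH:6]#[C:3]C(C)=O`, which bears C3 and C6. As drawn, from left to right, this step is a Diels-Alder reaction with an alkyne as the dienophile. Turning an acyl group about its bond to the alkyne carbon can give more than one saddle point, and only one of them is given here, so its barrier is not shown to be the lowest; in a check of twelve reactions of ester and ketone alkynes (b3lyp-d3bj with def2-svp, three starts each, one group turned) two or three were found, the next about as high as the lowest on ten.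

First, what the drawing gives for free. Partner A has a five-membered ring with the double bond C8-C7 inside it, and C8 also carries a vinyl group made of C1 and C4. Partner B has the triple bond C3-C6, with an acetyl group on C3 and a hydrogen on C6. Two bonds form, C4-C3 and C7-C6, and they close a new ring of six atoms: C3, C6, C7, C8, C1 and C4. In the drawn product C1-C8 rises to a double bond, C4-C1 and C8-C7 each drop to a single bond, and C3-C6 is drawn as a double bond.

Now the reasoning from the structures alone. The forecaster reasoned that the acetyl group would lower the empty orbital of the alkyne, with the largest coefficient at C6. C6 should then be the more electrophilic alkyne carbon. The forecaster expected C7 to be the more nucleophilic end of the diene. It concluded that C7-C6 should be the shorter and more advanced contact. The forecaster thought that C4-C3 would trail because the acetyl group would deactivate C3. On the cost, the forecaster thought that the planar s-cis arrangement of the diene would be cheap to reach. It reasoned that bringing two molecules together should add an entropic penalty to the electronic barrier. The forecaster reasoned that a strongly exothermic step should have an early transition state, with both forming bonds still long.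

Then the calculation. What does the saddle point look like? It has a single imaginary frequency of 412i cm-1. The optimised structure has a C7-C6 distance of 2.10 Å at the transition state. The forecast of 2.18 Å for C7-C6 proved 0.08 Å too long, which counts as a hit. The other contact comes to a C4-C3 distance of 2.51 Å. The forecast of 2.38 Å for C4-C3 proved 0.13 Å too short, which counts as a hit. For scale, the path ends with a C7-C6 distance of 1.49 Å at the product end of the path and a C4-C3 distance of 1.51 Å.

Lengths are one measure, and bond orders are the next. Bond orders are Wiberg bond orders in the IAO basis and charges are IAO charges, at B3LYP-D3(BJ)/def2-SVP. So how far have the bonds come by this point? The two new contacts carry a C7-C6 bond order of 0.38 at the transition state and a C4-C3 bond order of 0.19. Inside the diene frame the saddle point has a C1-C8 bond order of 1.30, a C4-C1 bond order of 1.63 and a C8-C7 bond order of 1.43. The alkyne bond stands at a C3-C6 bond order of 2.45. The two forming bonds have made 28% of their change in bond order on average. The blind forecast that the transition state would be early holds: the transition state is early. Worth keeping beside that: the structure has a synchronicity of 0.68 at the transition state. As for electrons moving between the two molecules, partner A has given up 0.16 e of charge at the transition state, and partner B has taken up 0.16 e of charge at the transition state.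

That leaves the energies. What follows is free energy (low modes after Grimme, 1 atm) at B3LYP-D3(BJ)/def2-TZVP on geometries from B3LYP-D3(BJ)/def2-SVP in the gas phase, with each barrier counted from the separated molecules, wherever nothing else is named. Splitting the saddle point into its two partners is the useful first look: the 15.0 kcal/mol of electronic energy to distort partner A, the 10.1 kcal/mol of electronic energy to distort partner B and the electronic interaction energy of -15.2 kcal/mol between them add up to the barrier of 9.9 kcal/mol in electronic energy above the separated molecules at B3LYP-D3(BJ)/def2-SVP in the gas phase. A note on the medium: going from the gas phase to the SMD (solvation model based on density) continuum model of toluene at B3LYP-D3(BJ)/def2-SVP, in electronic energy, moves the barrier, counted from the separated molecules, by 0.3 kcal/mol: the two values count as about the same. The polar case reads much like it: going from the gas phase to the SMD (solvation model based on density) continuum model of acetonitrile at B3LYP-D3(BJ)/def2-SVP, in electronic energy, moves the barrier, counted from the separated molecules, by 0.1 kcal/mol: the two values count as about the same. Over the whole step the calculation has a reaction energy of -40.2 kcal/mol in free energy (low modes after Grimme, 1 atm) between the separate, relaxed molecules of the two sides at B3LYP-D3(BJ)/def2-TZVP//B3LYP-D3(BJ)/def2-SVP in the gas phase. Finally, the climb itself, across the levels: the barrier in free energy (low modes after Grimme, 1 atm) above the separated molecules in the gas phase, always with the saddle point and the minima on both sides as optimised at B3LYP-D3(BJ)/def2-SVP, comes to 24.6 kcal/mol at B3LYP-D3(BJ)/def2-SVP, 23.5 kcal/mol at B3LYP-D3(BJ)/6-31G(d), 29.3 kcal/mol at M06-2X/6-311+G(d,p), 31.4 kcal/mol at ωB97X-D/def2-TZVP and 27.2 kcal/mol at B3LYP-D3(BJ)/def2-TZVP. The blind forecast of 24.0 kcal/mol for the barrier in free energy (low modes after Grimme, 1 atm) above the separated molecules at B3LYP-D3(BJ)/def2-TZVP//B3LYP-D3(BJ)/def2-SVP in the gas phase proved 3.2 kcal/mol too low.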